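Which bonds have to be made and broken, named by their atom labels, when the two molecules combine in `C/[N+:2]([CH2-:3])=[CH:1]\C#N.C[Se][CH:6]=[CH2:5]>>C[Se][C@@H:6]1[C@H:1](C#N)[N:2](C)[CH2:3][CH2:5]1`? The step drawn here, read from left to right, is a 1,3-dipolar cycloaddition of an azomethine ylide to an alkene.

Two bonds form: C1-C6 and C3-C5. No atom leaves either partner, and C6-C5 drops to a single bond. The double bond that joins the nitrogen to the cyano-bearing carbon in the ylide is a single bond in the product. In the ylide `C/[N+:2]([CH2-:3])=[CH:1]\C#N`, N2 bears a formal positive charge and a methyl group, C1 bears one hydrogen and the cyano group, and C3 is a methylene end with a formal negative charge. The alkene `C[Se][CH:6]=[CH2:5]` has one hydrogen and a methylseleno group on C6, and C5 is its terminal methylene. The product `C[Se][C@@H:6]1[C@H:1](C#N)[N:2](C)[CH2:3][CH2:5]1` is a pyrrolidine, a saturated five-membered ring with one nitrogen and no formal charges. Its ring runs from N2 through C1, C6, C5 and C3 back to N2. In it, C1 and C6 are neighbouring stereocentres, drawn with defined configuration, the first bearing the cyano group and the second the methylseleno group, while C3 and C5 are methylene groups.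

The comparison is of electronic energies in the gas phase; the two levels differ in how the energy is computed, not in the structures: the geometries are those of B3LYP-D3(BJ)/def2-SVP; reaction energies are differences between the separate, relaxed molecules of the two sides. This step's reaction energy is -47.9 kcal/mol at B3LYP/def2-SVP and -55.8 kcal/mol at B3LYP-D3(BJ)/def2-SVP, a shift of -7.9 kcal/mol. Among the 449 steps counted for this class, the shift has its median at -8.0 kcal/mol; -9.3 kcal/mol to -6.5 kcal/mol holds eight of ten; among those counted, this step lies inside that span. With a further step of this class in hand, the class's rule gives that step's reaction energy at B3LYP-D3(BJ)/def2-SVP as the one at B3LYP/def2-SVP less 8.0 kcal/mol, with a margin of 1.5 kcal/mol, that span's farthest reach from its median; it is the shift's spread that the margin measures: how near either level comes to the true value is another matter. On this step: -47.9 kcal/mol less 8.0 kcal/mol gives -55.9 kcal/mol; the calculation at B3LYP-D3(BJ)/def2-SVP has -55.8 kcal/mol, a gap of 0.1 kcal/mol, inside the margin.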